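The bonds to be made and broken carry their atom labels in `CO/[CH:5]=[CH:3]/C.FC(F)(F)[C:10](=[O:8])[O:9][OH:4]>>CO[C@H:5]1[C@H:3](C)[O:4]1.FC(F)(F)[C:10]([OH:8])=[O:9]`. The step drawn here, read from left to right, is an epoxidation of an alkene by a peracid (the Prilezhaev reaction).

On the left, the alkene `C/[CH:3]=[CH:5]/OC` has its double bond between C3 and C5. C5 carries a methoxy group and one hydrogen; C3 carries a methyl group and one hydrogen, and the methoxy and methyl groups stand trans across the double bond as drawn. The peracid `[O:8]=[C:10]([O:9][OH:4])C(F)(F)F` is trifluoroperacetic acid: C10 bears the trifluoromethyl group, is double-bonded to O8 and single-bonded to O9, and O9 is bonded to O4, which holds H4. New on the product side are C3-O4, C5-O4 and H4-O8. Gone are O4-O9 and O4-H4. O4 passes from O9 to the two alkene carbons, and H4 passes from O4 to O8. C3-C5 drops to a single bond. O9-C10 rises to a double bond, and C10-O8 drops to a single bond. The right side holds the epoxide `CO[C@@H:5]1[O:4][C@H:3]1C`, a three-membered ring of C3, C5 and O4. In this ring C5 bears two oxygens, O4 and the methoxy oxygen. Beside it stands trifluoroacetic acid `O=C(O)C(F)(F)F`.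

A reaction energy is the difference between the separate, relaxed molecules of the two sides; one set of geometries, optimised at B3LYP-D3(BJ)/def2-SVP, serves both levels; the comparison is of electronic energies in the gas phase. This step's reaction energy is -59.0 kcal/mol at M06-2X/def2-TZVP and -56.5 kcal/mol at ωB97M-V/def2-TZVP, a shift of +2.5 kcal/mol. Among the 503 steps counted for this class, shifts run from +2.5 kcal/mol to +3.8 kcal/mol in eight cases of ten, with a median of +3.1 kcal/mol; this step, one of those counted, lies at the lower end of that span. As to a further step of the class, the reaction energy at ωB97M-V/def2-TZVP is estimated as the one at M06-2X/def2-TZVP plus 3.1 kcal/mol, allowing 0.7 kcal/mol, that span's farthest reach from its median; that margin is on the change of level alone. Applied to this step, the rule turns -59.0 kcal/mol into -55.9 kcal/mol (plus 3.1 kcal/mol); the calculation at ωB97M-V/def2-TZVP has -56.5 kcal/mol, 0.6 kcal/mol away, inside the margin.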